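`COC(=O)[N:8]=[N+:5]=[N-:4].COC(OC)[C:2](C)=[CH2:6]`

Let us begin with what the drawing puts on the board. N8, one end of the azide, carries the ester group, and N4, the other end, carries nothing at all. On the alkene, C6 is a bare methylene end, while C2 carries a methyl group and a carbon bearing two methoxy groups. Here is the reaction as drawn: `COC(=O)[N:8]=[N+:5]=[N-:4].COC(OC)[C:2](C)=[CH2:6]>>COC(=O)[N:8]1[N:5]=[N:4][CH2:6][C@@:2]1(C)C(OC)OC`. As drawn, from left to right, this step is a 1,3-dipolar cycloaddition of an azide to an alkene. Two bonds form, N8-C2 and N4-C6, and the product is a ring of five atoms: N8, N5, N4, C6 and C2. C2-C6 drops to a single bond, and N8-N5 drops to a single bond too.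

How high should the climb be? The forecaster reasoned that the ester group would make the azide a better electrophilic partner for the alkene. It expected the new quaternary centre at C2 and the weak donation from the methoxy-bearing carbon to keep the barrier from falling much. On the energy of reaction, the forecaster judged that trading two pi bonds for two sigma bonds should be clearly downhill. It reasoned that the release would be limited, with the ring keeping only a nitrogen-nitrogen double bond and taking on compression at the quaternary carbon.

Now we need numbers on the board, so let us fix the convention: energies are given in electronic energy at ωB97M-V/def2-TZVP//B3LYP-D3(BJ)/def2-SVP in the gas phase and a barrier is counted from the separated molecules, unless something else is named. For the climb to the saddle point, the calculation gives a barrier that comes to 18.2 kcal/mol in electronic energy above the separated molecules at ωB97M-V/def2-TZVP//B3LYP-D3(BJ)/def2-SVP in the gas phase. As for the height of that climb, the blind forecast of 24.0 kcal/mol for the barrier in electronic energy above the separated molecules at ωB97M-V/def2-TZVP//B3LYP-D3(BJ)/def2-SVP in the gas phase came out 5.8 kcal/mol too high.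

Next we ask where the count starts. The other zero gives a barrier that comes to 24.6 kcal/mol in electronic energy above the complex of the two partners at ωB97M-V/def2-TZVP//B3LYP-D3(BJ)/def2-SVP in the gas phase. Counted from the complex of the two partners the barrier in electronic energy at B3LYP-D3(BJ)/def2-SVP in the gas phase is 9.8 kcal/mol higher than counted from the separated molecules. The depth of the complex is no sharp number here: in a double-zeta basis close partners borrow each other's basis functions, and that lowers both the complex and the transition state by a few kcal/mol against the separated molecules.

Now we hold the structures still and change the method: with the saddle point and the minima on both sides kept as optimised at B3LYP-D3(BJ)/def2-SVP, the barrier in electronic energy above the separated molecules in the gas phase comes to 10.4 kcal/mol at B3LYP-D3(BJ)/def2-SVP, 15.3 kcal/mol at B3LYP-D3(BJ)/def2-TZVP, 17.4 kcal/mol at M06-2X/6-311+G(d,p), 21.1 kcal/mol at M06-2X/def2-TZVP and 18.2 kcal/mol at ωB97M-V/def2-TZVP. We can also read these as shifts. For the larger basis, going from B3LYP-D3(BJ)/def2-SVP to B3LYP-D3(BJ)/def2-TZVP//B3LYP-D3(BJ)/def2-SVP, in electronic energy in the gas phase, raises the barrier, counted from the separated molecules, by 4.9 kcal/mol. Changing the functional, going from B3LYP-D3(BJ)/def2-SVP to M06-2X/6-311+G(d,p)//B3LYP-D3(BJ)/def2-SVP, in electronic energy in the gas phase, raises the barrier, counted from the separated molecules, by 7.0 kcal/mol. With the remaining pair, going from B3LYP-D3(BJ)/def2-SVP to M06-2X/def2-TZVP//B3LYP-D3(BJ)/def2-SVP, in electronic energy in the gas phase, raises the barrier, counted from the separated molecules, by 10.7 kcal/mol.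

The medium comes next on our list. For the polar solvent, the barrier, counted from the separated molecules, rises by 1.6 kcal/mol on the way from the gas phase into a conductor-like polarizable continuum model of acetonitrile, at B3LYP-D3(BJ)/def2-SVP, in electronic energy. With the second model, the barrier, counted from the separated molecules, moves by 0.1 kcal/mol on the way from the gas phase into the SMD (solvation model based on density) continuum model of acetonitrile, at B3LYP-D3(BJ)/def2-SVP, in electronic energy: the two values count as about the same. Turning to the other solvent, the barrier, counted from the separated molecules, moves by 0.9 kcal/mol on the way from the gas phase into a conductor-like polarizable continuum model of toluene, at B3LYP-D3(BJ)/def2-SVP, in electronic energy: the two values count as about the same. Its second model completes the survey: the barrier, counted from the separated molecules, moves by 0.6 kcal/mol on the way from the gas phase into the SMD (solvation model based on density) continuum model of toluene, at B3LYP-D3(BJ)/def2-SVP, in electronic energy: the two values count as about the same.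

Our last question is where the step leads. The step yields a reaction energy that comes to -33.9 kcal/mol in electronic energy between the separate, relaxed molecules of the two sides at ωB97M-V/def2-TZVP//B3LYP-D3(BJ)/def2-SVP in the gas phase. The blind forecast of -30.0 kcal/mol for the reaction energy in electronic energy between the separate, relaxed molecules of the two sides at ωB97M-V/def2-TZVP//B3LYP-D3(BJ)/def2-SVP in the gas phase came out 3.9 kcal/mol too high. The path spans a reaction energy that comes to -25.9 kcal/mol in electronic energy between the minima at the two ends of the path at ωB97M-V/def2-TZVP//B3LYP-D3(BJ)/def2-SVP in the gas phase. The geometry search gives a reaction energy that comes to -21.2 kcal/mol in electronic energy between the minima at the two ends of the path at B3LYP-D3(BJ)/def2-SVP in the gas phase.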